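Look at `[CH2:9]=[CH:6][CH2:4][S@@:7](=[O:2])Cc1ccccc1` and see what sits on the reacting atoms. S7 carries the oxygen O2, a benzyl group and an allyl chain. That chain is joined to sulfur through the methylene C4, runs on to C6 and ends at the methylene C9. In the product `[CH2:4]=[CH:6][CH2:9][O:2][S:7]Cc1ccccc1` the oxygen stands between sulfur and the allyl chain. Which bonds must change? C9-O2 forms and C4-S7 breaks. C6-C4 rises to a double bond, C9-C6 drops to a single bond, and S7-O2 drops to a single bond. The reacting atoms make a ring of five at the transition state, and the benzyl group keeps all its bonds.

What would you expect from the structures alone? The forecaster reasoned that a carbon-oxygen bond in place of a carbon-sulfur bond should help the product. It reasoned that giving up the short, strong sulfur-oxygen linkage would cost more, so the product should lie above the reactant. For the barrier, the forecaster argued that the flexible allyl chain should reach the five-membered ring easily. It expected bond making and bond breaking to run evenly, with no help from a medium either way.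

Before any energy, fix the convention: the level is ωB97M-V/def2-TZVP//B3LYP-D3(BJ)/def2-SVP in the gas phase and the energies are given in electronic energy, unless something else is named; a barrier is counted from the reactant at its lowest located minimum. How high is the climb? The calculation gives a barrier of 27.1 kcal/mol in electronic energy above the reactant at its lowest located minimum at ωB97M-V/def2-TZVP//B3LYP-D3(BJ)/def2-SVP in the gas phase. On the barrier, the blind forecast of 24.0 kcal/mol for the barrier in electronic energy above the reactant at its lowest located minimum at ωB97M-V/def2-TZVP//B3LYP-D3(BJ)/def2-SVP in the gas phase came out 3.1 kcal/mol too low. For the two sides, the calculation gives a reaction energy of 1.4 kcal/mol in electronic energy between the separate, relaxed molecules of the two sides at ωB97M-V/def2-TZVP//B3LYP-D3(BJ)/def2-SVP in the gas phase. On that energy, the blind forecast of 6.0 kcal/mol for the reaction energy in electronic energy between the separate, relaxed molecules of the two sides at ωB97M-V/def2-TZVP//B3LYP-D3(BJ)/def2-SVP in the gas phase came out 4.6 kcal/mol too high.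

From where else can you count? The calculation also gives a barrier of 26.3 kcal/mol in electronic energy above the minimum at the reactant end of the path at ωB97M-V/def2-TZVP//B3LYP-D3(BJ)/def2-SVP in the gas phase. And what do other levels make of it? According to the calculation, the same saddle point gives a barrier in electronic energy above the reactant at its lowest located minimum in the gas phase of 15.0 kcal/mol at B3LYP-D3(BJ)/def2-SVP, 16.1 kcal/mol at B3LYP/6-31G(d), 26.3 kcal/mol at M06-2X/def2-TZVP, 23.0 kcal/mol at ωB97X-D/6-311+G(d,p) and 27.1 kcal/mol at ωB97M-V/def2-TZVP. Against the level of the geometry itself, going from B3LYP-D3(BJ)/def2-SVP to B3LYP/6-31G(d)//B3LYP-D3(BJ)/def2-SVP, in electronic energy in the gas phase, raises the barrier by 1.1 kcal/mol. Next, going from B3LYP-D3(BJ)/def2-SVP to ωB97X-D/6-311+G(d,p)//B3LYP-D3(BJ)/def2-SVP, in electronic energy in the gas phase, raises the barrier by 8.0 kcal/mol. Finally, going from B3LYP-D3(BJ)/def2-SVP to M06-2X/def2-TZVP//B3LYP-D3(BJ)/def2-SVP, in electronic energy in the gas phase, raises the barrier by 11.3 kcal/mol.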